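How high is the barrier for `CC(C)[S@:6](=[O:4])[S:5][CH2:2]CC#N>>CC(C)[S:6][OH:4].N#CC[CH:2]=[S:5]`, and what does its transition state look like?

On seeing these structures the forecaster pictured the sulfinyl oxygen O4 reaching across to pull H2 off C2. Let us read the drawing with that thought in mind. S6 carries the isopropyl group, the oxygen O4 and the neighbouring sulfur S5. S5 is bonded to C2, and C2 holds H2 and the chain that ends in the cyano group. On the right of the arrow, the former H2 sits on O4 in the molecule that keeps S6 and the isopropyl group, and C2 and S5 belong to the other molecule. H2-O4 forms, H2-C2 breaks and S5-S6 breaks. C2-S5 rises to a double bond and S6-O4 drops to a single bond. The atoms H2, C2, S5, S6 and O4 make up a ring of five atoms at the transition state.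

As drawn, from left to right, this step is a syn elimination of a thiosulfinate over five centres, giving a thiocarbonyl compound and a sulfenic acid.

Here is how the forecaster reasoned from those drawings. The forecaster reasoned that the cyano group would stand too far from C2 to conjugate with the carbon-sulfur double bond. The thiocarbonyl product should then be a high-energy species, and the step as a whole should cost energy. The forecaster argued that breaking a sulfur-sulfur bond and a carbon-hydrogen bond would be poorly repaid by a weak oxygen-hydrogen bond and a weak carbon-sulfur pi bond. From that balance it guessed a figure for the barrier. At the transition state the forecaster expected H2 to be caught in mid-transfer, with H2-C2 stretched well past its normal length and H2-O4 already substantially formed. The forecaster guessed a length for each of those two bonds. The forecaster judged the saddle point to be central overall.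

Now to the calculation, one question at a time. What sort of stationary point is this? The optimised structure has a single imaginary frequency of 1173i cm-1. Of the stretching of the three forming and breaking bonds in the imaginary mode, H2-C2 makes up 54%, and of the stretching of the three forming and breaking bonds in the imaginary mode, H2-O4 makes up 46%. Of the stretching of the three forming and breaking bonds in the imaginary mode, S5-S6 makes up 0%. Around the ring, the saddle point has an angle H2-C2-S5-S6 of -1° at the transition state.

Next, take the bonds to hydrogen one at a time. On the carbon side the path opens with H2-C2 at 1.10 Å at the reactant end of the path and arrives at H2-C2 at 1.42 Å at the transition state. The forecast of 1.36 Å for H2-C2 is 0.06 Å shorter than the calculated value and counts as a hit. On the oxygen side, look from the far end: there stands H2-O4 at 0.98 Å at the product end of the path, and the saddle point has H2-O4 at 1.18 Å at the transition state. The forecast of 1.24 Å for H2-O4 is 0.06 Å longer than the calculated value and counts as a hit. The sulfur pair shows S5-S6 at 2.23 Å at the reactant end of the path and S5-S6 at 2.57 Å at the transition state.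

Lengths give one view, and bond orders give another. By bond order is meant the Wiberg bond order in the IAO basis, by charge the IAO charge, at B3LYP-D3(BJ)/def2-SVP. The three drawn changes show H2-O4 with a bond order of 0.50 at the transition state, H2-C2 with a bond order of 0.39 and S5-S6 with a bond order of 0.44. The bond order of H2-C2 at the transition state, 0.39, and that of S5-S6, 0.44, are about the same. Two further bonds belong in the account, and the calculation has C2-S5 with a bond order of 1.38 at the transition state and S6-O4 with a bond order of 1.08. Charges are worth a look in pairs. The migrating atom shows 0.15 e on H2 at the reactant end of the path and 0.25 e on H2 at the transition state. The sulfinyl oxygen shows -0.81 e on O4 at the reactant end of the path and -0.64 e on O4 at the transition state. Its sulfur partner shows 0.93 e on S6 at the reactant end of the path and 0.66 e on S6 at the transition state.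

How far has each bond come? H2-O4 has covered 60% of the way to its product bond order, and H2-C2 has covered 62% of the way to its product bond order. S5-S6 has covered 51% of the way to its product bond order. The three forming and breaking bonds have made 58% of their change in bond order on average, with a synchronicity of 0.94 at the transition state. At the transition state, H2-C2 and H2-O4 are about equally far along, and along the path H2-C2 and H2-O4 change together. The path has a single stage. Where, then, does the saddle point stand on the path? The blind forecast that the transition state would be central holds: the saddle point is central.

That leaves the energy. Unless something else is named, an energy here is an electronic energy at ωB97M-V/def2-TZVP on geometries from B3LYP-D3(BJ)/def2-SVP in the gas phase and a barrier is counted from the reactant at its lowest located minimum. For the step as a whole there is a reaction energy that comes to 23.0 kcal/mol in electronic energy between the separate, relaxed molecules of the two sides at ωB97M-V/def2-TZVP//B3LYP-D3(BJ)/def2-SVP in the gas phase. At the saddle point the molecule faces a barrier that comes to 26.0 kcal/mol in electronic energy above the reactant at its lowest located minimum at ωB97M-V/def2-TZVP//B3LYP-D3(BJ)/def2-SVP in the gas phase. The blind forecast of 31.0 kcal/mol for the barrier in electronic energy above the reactant at its lowest located minimum at ωB97M-V/def2-TZVP//B3LYP-D3(BJ)/def2-SVP in the gas phase lies 5.0 kcal/mol over the calculated value.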